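Note to self, on this nitrile sulfide step. Start at the reactant end of the path, with every bond still as drawn: `CCC(=O)c1ccc([C:8]#[N+:1][S-:9])cc1.Br[C:5]#[CH:6]>>CCC(=O)c1ccc(-[c:8]2[n:1][s:9][cH:6][c:5]2Br)cc1`. The two partners are `CCC(=O)c1ccc(C#[N+][S-])cc1` and `C#CBr`, and the product is `CCC(=O)c1ccc(-c2nscc2Br)cc1`. As drawn, from left to right, this step is a 1,3-dipolar cycloaddition of a nitrile sulfide to an alkyne.

Take the nitrile sulfide. Its reacting unit is a chain of three atoms: C8, N1 and S9. C8 is joined to N1 by a triple bond, and N1 is joined to the sulfur by a single bond. As drawn, the formal plus charge sits on N1 and the formal minus charge on S9. C8 has one further substituent, a benzene ring. That ring carries a propanoyl group, an ethyl ketone, on the carbon para to C8. So the ketone stands across the ring from C8 and sits on none of the reacting atoms. N1 and S9 carry nothing beyond the chain itself.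

The other partner is bromoacetylene: two carbons joined by a triple bond. C5 carries the bromine and C6 carries a hydrogen. Those are its only substituents.

Now the connections. Two bonds form: C8-C5 and S9-C6. So the carbon end of the chain takes the bromine-bearing carbon, and the sulfur end takes the hydrogen-bearing carbon. Nothing breaks outright. C8-N1 and C5-C6 both start as triple bonds and both end up as bonds inside the new ring, with their order going down. The bond between nitrogen and sulfur stays in place as well.

The product is an isothiazole, a five-membered ring holding one nitrogen and one sulfur. Walking round it gives C8, N1, S9, C6, C5, then back to C8. C8 keeps the aryl group, C5 keeps the bromine and C6 keeps its hydrogen. So the aryl group and the bromine stand on neighbouring ring atoms, and the hydrogen-bearing C6 is bonded to sulfur. N1 and S9 carry no substituent in the product either. The formal charges of the reactant are gone, since the product is drawn neutral at every atom. The propanoyl group comes through untouched, and so does the link from C8 to the benzene ring.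

Energies are electronic, at B3LYP-D3(BJ)/def2-SVP in the gas phase, counted from the complex of the two partners; how far a bond has come means the share made of its change in Wiberg bond order between the path's two ends. The barrier comes to 15.5 kcal/mol, the reaction energy to -75.6 kcal/mol. The saddle point has C8-C5 at 2.38 Å (bond order 0.20) and S9-C6 at 2.66 Å (bond order 0.25). 19%: so far, on the mean, the two forming bonds have come at the saddle point; over 205 steps of the class, computed alike, the median is 18%, and the middle eight tenths run from 16% to 20%: this step lies at the upper edge of that span, within a point of its end. Of these steps the half with a reaction energy of -75.4 kcal/mol or under has its saddle points at a median of 17%, the other half at 19%: in this class the bonds have come less far at the saddle points of the more downhill steps; this step is of the more downhill half. Over 87 classes computed alike the classes' saddle points lie at a median of 27% in the most downhill third of the classes, by their median reaction energies (-107.9 kcal/mol to -31.5 kcal/mol), of 39% in the middle third and of 51% in the third at the uphill end (-9.5 kcal/mol to +39.7 kcal/mol); this step's class, at -75.4 kcal/mol, stands in the first third; for related steps textbooks know this direction, the more downhill the earlier the saddle point, as the Hammond postulate. A next step of this step's class has 2 points to allow for around the class's median: eight of ten or more of its steps keep within that; less far the more downhill that next step is. On the same geometries the more reliable ωB97M-V/def2-TZVP gives this step a reaction energy of -84.6 kcal/mol. At ωB97M-V/def2-TZVP the median reaction energy for this step's class would be about -83 kcal/mol in place of -75.4 kcal/mol.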